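`COC(=O)[C:3](C)=[N+:7]=[N-:9].CCC[C:1]#[C:4]C`

The diazo carbon C3 of `COC(=O)[C:3](C)=[N+:7]=[N-:9]` carries a methyl group and a methyl ester group, and it is joined to N7, which bears the formal positive charge; the terminal nitrogen N9 bears the formal negative charge. The other reactant, `C[C:4]#[C:1]CCC`, is an internal alkyne: C1 carries a propyl group and C4 a methyl group, and neither alkyne carbon bears a hydrogen. The reaction as drawn, with labels on the reacting atoms, is `COC(=O)[C:3](C)=[N+:7]=[N-:9].CCC[C:1]#[C:4]C>>CCC[C:1]1=[C:4](C)[C@:3](C)(C(=O)OC)[N:7]=[N:9]1`. The step drawn here, read from left to right, is a 1,3-dipolar cycloaddition of a diazo compound to an alkyne. The bonds that form are C3-C4 and N9-C1, so C3 becomes bonded to the methyl-bearing alkyne carbon and the terminal nitrogen to the propyl-bearing one. On the right-hand side C3 has four single bonds, to C4, to N7, to the methyl group and to the ester carbon, and it is drawn as a stereocentre. C1-C4 and N7-N9 are drawn there as double bonds, and C3-N7 as a single bond. The product as drawn holds a five-membered ring with two adjacent nitrogen atoms. The drawing leaves open how high the barrier stands, where the transition state lies on the path, and in what order the new bonds change.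

For the energies from here on, unless the sentence names something else, read every energy as electronic energy at B3LYP-D3(BJ)/def2-SVP in the gas phase and every barrier as measured from the complex of the two partners. For the bonds, by bond order is meant the Wiberg bond order in the IAO basis, by charge the IAO charge. The pairs to watch along the path are C3 with C4 and N9 with C1. Once 24% of the stretch of the path in which the bonds change lies behind, the electronic energy at B3LYP-D3(BJ)/def2-SVP in the gas phase has come to 23.1 kcal/mol above the complex of the two partners; C3-C4 measures 2.42 Å (bond order 0.17), N9-C1 measures 2.29 Å (0.20). Where does the transition state lie on the path? 34% of the stretch of the path in which the bonds change lies before the transition state. The calculation finds a 24.3 kcal/mol barrier above the complex of the two partners, in electronic energy at B3LYP-D3(BJ)/def2-SVP in the gas phase for this saddle point. Beside it stands a 25.8 kcal/mol barrier above the complex of the two partners, in electronic energy at ωB97M-V/def2-TZVP//B3LYP-D3(BJ)/def2-SVP in the gas phase. How far have C3-C4 and N9-C1 moved in bond order at this saddle point? The two forming bonds have made 28% of their change in bond order at the transition state, on average: by that measure (under 40% early, over 60% late) it is early; where it lies on the way, in per cent of the stretch, is another measure. Which of the two, N9-C1 or C3-C4, has come further there? At the transition state, N9-C1 and C3-C4 are about equally far along. And over the whole stretch, do C3-C4 and N9-C1 change together or one after the other? Along the path C3-C4 and N9-C1 change together. C3-C4 reaches half of its change at 51% of the stretch of the path in which the bonds change, and N9-C1 reaches half of its change at 52% of that stretch. The path runs in one stage.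

The bonds to look at next are again C3-C4 and N9-C1. Once 77% of the stretch of the path in which the bonds change lies behind, the electronic energy at B3LYP-D3(BJ)/def2-SVP in the gas phase has come to 1.5 kcal/mol below the complex of the two partners; C3-C4 measures 1.82 Å (bond order 0.79), N9-C1 measures 1.76 Å (0.81). The path goes on beyond the point at 77% of that stretch: the energy there is still 33.2 kcal/mol above the minimum at the product end of the path. The step has a reaction energy that comes to -34.7 kcal/mol between the minima at the two ends of the path, in electronic energy at B3LYP-D3(BJ)/def2-SVP in the gas phase.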